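Student: Can you walk me through this step, from the drawn structures to its barrier?

Tutor: Gladly. We begin with the drawing and read it atom by atom: `CC(C)C[C:4]([C-:3](C#N)[N+:7](C1CC1)=[CH2:2])=[O:1]>>CC(C)C[C:4]1=[C:3](C#N)[N:7](C2CC2)[CH2:2][O:1]1`.

Take the left side first. N7 carries the cyclopropyl group and the formal positive charge, and a double bond ties it to C2, a methylene end. Next to N7 stands C3, which has the formal negative charge and carries the cyano group. C3 is also bonded to C4. C4 bears the isobutyl group and a double bond to O1. So the chain runs C2, N7, C3, C4, O1, with a carbon at one end and an oxygen at the other.

Now the right side. The formal charges are gone. O1 is bonded to C2, so the chain has closed on itself. The ring in the product has five members. The cyclopropyl group stays on N7, the cyano group on C3 and the isobutyl group on C4.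

The step drawn here, read from left to right, is a ring closure of an acyl azomethine ylide to a 4-oxazoline.

Compare the two sides bond by bond. C2-O1 is the new bond. C3-C4 rises to a double bond. C4-O1 drops to a single bond, and N7-C2 drops to a single bond too.

Now for the path itself, with two conventions to fix. Unless the sentence names something else, read every energy as electronic energy at B3LYP-D3(BJ)/def2-SVP in the gas phase and every barrier as measured from the minimum at the reactant end of the path. Bond orders are Wiberg bond orders in the IAO basis. The path runs in one stage.

The bond to watch is C2-O1. Follow it along the computed path: the point at 26% of the stretch of the path in which the bonds change has an electronic energy at B3LYP-D3(BJ)/def2-SVP in the gas phase of 8.5 kcal/mol above the minimum at the reactant end of the path, with 2.23 Å for C2-O1 (bond order 0.23).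

Where does the transition state lie? The transition state is reached at 45% of the stretch of the path in which the bonds change.

How far has C2-O1 come at that transition state? Early or late is judged here by the bond order: the forming bond has come 32% of its way at the transition state (early under 40%, late over 60%), which makes it early; the place on the way, in per cent of the stretch, is a second measure.

How high is that transition state? In the calculation the climb comes to a 9.1 kcal/mol barrier at B3LYP-D3(BJ)/def2-SVP in the gas phase, in electronic energy, above the minimum at the reactant end of the path. Beside it stands a 7.3 kcal/mol barrier at ωB97M-V/def2-TZVP//B3LYP-D3(BJ)/def2-SVP in the gas phase, in electronic energy, above the minimum at the reactant end of the path.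

Back on the path, the bond to look at is C2-O1: the point at 51% of the stretch of the path in which the bonds change has an electronic energy at B3LYP-D3(BJ)/def2-SVP in the gas phase of 9.0 kcal/mol above the minimum at the reactant end of the path, with 1.99 Å for C2-O1 (bond order 0.41). The path goes on beyond the point at 51% of that stretch: the energy there is still 12.7 kcal/mol above the minimum at the product end of the path. For the step, the calculation gives a -3.7 kcal/mol reaction energy at B3LYP-D3(BJ)/def2-SVP in the gas phase, in electronic energy, between the minima at the two ends of the path.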